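`c1cc(c(c(c1F)Cl)[C@@H](C)Oc1c2occ(c2cnc1N)C1=C[CH2:3][N:6]([CH2:1]C1)[C:4]([CH3:2])=[O:5])Cl`

We begin with what sits on each end of the moving bond: the carbonyl carbon C4 holds the oxygen O5 and the methyl C2, and the ring nitrogen N6 holds the methylenes C1 and C3 of a six-membered ring with one carbon-carbon double bond. C3 is the allylic methylene, while C1 reaches the alkene through one further methylene. The substituted alkene carbon carries a furan fused to a pyridine, and that bicycle carries an amino group and a benzylic ether to a dichlorofluorophenyl ring. On the board we draw the whole molecule: `c1cc(c(c(c1F)Cl)[C@@H](C)Oc1c2occ(c2cnc1N)C1=C[CH2:3][N:6]([CH2:1]C1)[C:4]([CH3:2])=[O:5])Cl` We put our finger on C4-N6. The motion is a turn around the bond from carbon to nitrogen in a tertiary amide. C1 and C3 trade places: C1 is on the side of O5 in the form it leaves, C3 in the form it reaches. Energies and coordinates stem from a neural network potential, OrbMol v2.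

The forecaster saw the structures, the kind of step and a remark on the starting form, and no number. It judged the two end forms near-equal in energy, because the distant heteroaromatic part hardly sensed the change. It traced the barrier to lost overlap between the nitrogen lone pair and the carbonyl, with the acetyl plane standing roughly perpendicular to the plane of the nitrogen's substituents and the nitrogen pyramidalising at the saddle. It reasoned that the path would take the route keeping the lone pair away from the carbonyl oxygen. With nothing around the molecule to stabilise the polar planar form, it placed the barrier lower than in a polar medium, at the usual level for ring amides with two alkyl-like substituents. It added that the allylic carbon C3 withdrew a little and weakened nitrogen donation, and that relief of strain between the methyl C2 and the ring methylene helped the saddle. For the axis it pictured resonance gone and a stretch toward a single bond to a pyramidal nitrogen.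

Now we turn to the calculation and follow the atoms along the path. OrbMol v2 imitates ωB97M-V/def2-TZVPD. We start with the ring methylenes as seen from the oxygen. In the form it leaves the dihedral angle O5-C4-N6-C3 is about 175°, at the transition state 62°, in the form it reaches about 5°. In the form it leaves the dihedral angle O5-C4-N6-C1 is about 0°, at the transition state -60°, in the form it reaches about 175°. At the saddle point both groups on N6 lean toward O5, one on each face of the carbonyl plane. Next we write down the axis. C4-N6 moves from 1.37 Å in the form it leaves to 1.45 Å in the transition structure and to 1.36 Å in the form it reaches. For the axis at the saddle point the guess, 1.45 Å, equals what was computed. In the form it leaves the total of the bond angles around N6 is 360°, at the transition state about 330°, in the form it reaches 359°. We finish the geometry with the acetyl group. At the transition state C4-O5 measures 1.20 Å; it is 1.22 Å in the form it leaves and 1.22 Å in the form it reaches. In the form it leaves C4-C2 is 1.51 Å, at the saddle point 1.50 Å, in the form it reaches 1.51 Å. Then the energies go on the board. The measure is gas-phase electronic energy, from the starting minimum. The calculation returns a barrier of 15.2 kcal/mol. One initial conformer lies behind the barrier. The end lies at -0.2 kcal/mol against the start, which counts as level. On the barrier the forecaster said 15.5 kcal/mol, which is 0.3 kcal/mol too high. Only one of the two ways over the top was calculated.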